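`C[CH2:2]O[C@H:1](C)[O:5]N`

Four atoms, C1, C2, H2 and O5, make up the ring at the saddle point of the step `C[CH2:2]O[C@H:1](C)[O:5]N>>C[C@H:2]1O[C@@H:1]1C.N[OH:5]`. The steps of one class all share one pattern of changing bonds between the same elements; in this step a carbon-carbon bond forms, a hydrogen-oxygen bond forms, a carbon-hydrogen bond breaks and a carbon-oxygen bond breaks; the members are steps that start from one molecule, taken from two public data sets and computed anew. In the steps of one class the same bonds change and the same ones share an atom; the members have at most 10 non-hydrogen atoms. The reactant is an open chain built on C1, a stereocentre that carries a hydrogen, a methyl group and two oxygens. One of these oxygens is the ether oxygen of an ethyl group, and C2 is the methylene carbon of that ethyl group, bearing a methyl group, the ether oxygen and two hydrogens, one of them H2. The other oxygen, O5, carries an amino group through an oxygen-nitrogen bond. Four bonds change in the step. The C2-H2 bond breaks and the O5-H2 bond forms; the C1-O5 bond breaks and the C1-C2 bond forms, joining the two carbons that share the ether oxygen. The new ring is a three-membered oxirane of two carbons and the ether oxygen, with a methyl group and a hydrogen on each carbon, and both carbons are stereocentres as drawn. O5 now bears the former H2 and the amino group in hydroxylamine, the second product. In this class one molecule passes through the saddle point; its barriers here are measured from the minimum at the reactant end of the path, at B3LYP-D3(BJ)/def2-SVP, on that level's own geometries and harmonic frequencies, the gas ideal at 1 atm, 298.15 K. Zero-point energy, thermal enthalpy and entropy all change on the way up; the first two changes, and minus the temperature times the third, make the electronic barrier a free energy of activation. In free energy the barrier of this step reads 82.1 kcal/mol, in electronic energy 89.0 kcal/mol: they differ by the correction, -6.9 kcal/mol. A lone molecule gives up neither its translation nor much of its rotation on the way up, so the entropy term stays small: -0.4 kcal/mol. 34 steps counted for the class: a median correction of -4.8 kcal/mol, four in five between -6.7 kcal/mol and -3.3 kcal/mol; this step's correction lies under that range. Taking 4.8 kcal/mol off the electronic barrier of each of these steps gave the one in free energy to within 1.9 kcal/mol in at least four cases in five: the margin to keep. For this step the median correction gives 84.2 kcal/mol, the computed barrier 82.1 kcal/mol: a gap of 2.1 kcal/mol, outside the margin.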